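In the reactant, `[CH2:7]=[C:1](C)[O:3][CH2:9][C:4]#[C:5]c1ccc([N+](=O)[O-])cc1`, C1 carries a methyl group, the methylene end C7 and the oxygen O3. O3 leads on to the methylene C9, C9 is joined to the alkyne carbon C4, and the other alkyne carbon, C5, bears a para-nitrophenyl ring. The step as drawn is `C[C:1](=[CH2:7])[O:3][CH2:9][C:4]#[C:5]c1ccc([N+](=O)[O-])cc1>>C[C:1]([CH2:7][C:5](c1ccc([N+](=O)[O-])cc1)=[C:4]=[CH2:9])=[O:3]`.

As drawn, from left to right, this step is a propargyl Claisen-type [3,3]-sigmatropic rearrangement to an allene.

Reading the two sides against each other, C7-C5 forms and O3-C9 breaks in the same step. C1-O3 rises to a double bond, C7-C1 drops to a single bond and C9-C4 rises to a double bond. C4-C5, drawn triple in the reactant, is drawn double in the product. At the transition state the reacting atoms form a ring of six atoms.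

How high should the climb be? The forecaster reasoned that the barrier should lie somewhat above that of allylic systems because the alkyne terminus would be a poorer partner for the forming bond and the geometry would be forced to bend. The forecaster expected the methyl group on C1 to help a little. It expected the para-nitrophenyl ring on C5 to matter more. The forecaster reasoned that this ring should delocalize electron density from C5 to the nitro group, and that this should lower the barrier noticeably. For the energy of the whole step, the forecaster reasoned that gaining a ketone carbonyl and a new carbon-carbon single bond should be strongly favorable. It thought that giving up the conjugated arylalkyne for an allene should cost part of that gain. It expected conjugation of the allene with the nitrophenyl ring to recover some stability. The forecaster concluded that the step should release energy on balance.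

Now to the calculation, where unless something else is named, barriers are counted from the reactant at its lowest located minimum and given in electronic energy, in the gas phase, at ωB97M-V/def2-TZVP//B3LYP-D3(BJ)/def2-SVP. For this saddle point the calculation gives a 32.7 kcal/mol barrier at ωB97M-V/def2-TZVP//B3LYP-D3(BJ)/def2-SVP in the gas phase, in electronic energy, above the reactant at its lowest located minimum. On the height of this climb, the blind forecast of 28.0 kcal/mol for the barrier in electronic energy above the reactant at its lowest located minimum at ωB97M-V/def2-TZVP//B3LYP-D3(BJ)/def2-SVP in the gas phase came out 4.7 kcal/mol too low.

The same structures can be carried to other levels of theory. With the saddle point and the minima on both sides kept as optimised at B3LYP-D3(BJ)/def2-SVP, the barrier in electronic energy above the reactant at its lowest located minimum in the gas phase comes to 28.4 kcal/mol at B3LYP-D3(BJ)/def2-SVP, 31.9 kcal/mol at ωB97X-D/6-311+G(d,p), 33.5 kcal/mol at ωB97X-D/def2-SVP, 33.3 kcal/mol at ωB97X-D/def2-TZVP and 32.7 kcal/mol at ωB97M-V/def2-TZVP. Each of the first three range-separated entries can also be set against the starting figure. With B3LYP-D3(BJ)/def2-SVP as the reference, ωB97X-D/6-311+G(d,p)//B3LYP-D3(BJ)/def2-SVP gives a barrier, counted from the reactant at its lowest located minimum, that is 3.5 kcal/mol higher, in electronic energy in the gas phase. Next, with B3LYP-D3(BJ)/def2-SVP as the reference, ωB97X-D/def2-SVP//B3LYP-D3(BJ)/def2-SVP gives a barrier, counted from the reactant at its lowest located minimum, that is 5.1 kcal/mol higher, in electronic energy in the gas phase. Then, with B3LYP-D3(BJ)/def2-SVP as the reference, ωB97X-D/def2-TZVP//B3LYP-D3(BJ)/def2-SVP gives a barrier, counted from the reactant at its lowest located minimum, that is 4.9 kcal/mol higher, in electronic energy in the gas phase.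

Where does the step lead? The path closes with a reaction energy of -25.0 kcal/mol at B3LYP-D3(BJ)/def2-SVP in the gas phase, in electronic energy, between the minima at the two ends of the path. The calculation reports a reaction energy of -24.1 kcal/mol at ωB97M-V/def2-TZVP//B3LYP-D3(BJ)/def2-SVP in the gas phase, in electronic energy, between the minima at the two ends of the path. The product lies at a reaction energy of -23.3 kcal/mol at ωB97M-V/def2-TZVP//B3LYP-D3(BJ)/def2-SVP in the gas phase, in electronic energy, between the reactant and the product, each at its lowest located minimum. The blind forecast of -14.0 kcal/mol for the reaction energy in electronic energy between the reactant and the product, each at its lowest located minimum at ωB97M-V/def2-TZVP//B3LYP-D3(BJ)/def2-SVP in the gas phase came out 9.3 kcal/mol too high.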